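`CC(C)OC[C@@:6]1([F:8])[N:5]=[N:3]1`

Notes on one saddle point, same geometries, six levels.

C6 carries the fluorine F8 and a methylene group, and that methylene is bonded to an ether oxygen carrying an isopropyl group. C6 is also bonded to both N3 and N5. The ring holds these three atoms, with a double bond between the two nitrogens. The step as drawn: `CC(C)OC[C@@:6]1([F:8])[N:5]=[N:3]1>>CC(C)OC[C:6][F:8].[N:5]#[N:3]`. As drawn, from left to right, this step is a loss of dinitrogen from a diazirine to a carbene. On the left C6 is bonded to both nitrogens; on the right it is bonded to neither. So C6-N5 and C6-N3 break. N5-N3 is drawn double in the ring and triple in the free molecule.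

The saddle point and the minima on both sides were optimised at B3LYP-D3(BJ)/def2-SVP in the gas phase. Every other level here is a single point on those geometries. How high is the barrier at the geometry's own level? What do the other levels give for this one saddle point, and for the reaction energy? How far does each barrier lie from the geometry's own?

Unless something else is named, an energy here is an electronic energy at B3LYP-D3(BJ)/def2-SVP in the gas phase, and a barrier is counted from the reactant at its lowest located minimum. For the loss of dinitrogen from this ring, the calculation gives a 36.6 kcal/mol barrier in electronic energy above the reactant at its lowest located minimum at B3LYP-D3(BJ)/def2-SVP in the gas phase. The first single point comes with a 34.2 kcal/mol barrier in electronic energy above the reactant at its lowest located minimum at B3LYP-D3(BJ)/6-31G(d)//B3LYP-D3(BJ)/def2-SVP in the gas phase. Now the next functional, one basis set at a time, which opens with a 41.4 kcal/mol barrier in electronic energy above the reactant at its lowest located minimum at M06-2X/6-31G(d)//B3LYP-D3(BJ)/def2-SVP in the gas phase. Its second basis set brings a 40.3 kcal/mol barrier in electronic energy above the reactant at its lowest located minimum at M06-2X/6-311+G(d,p)//B3LYP-D3(BJ)/def2-SVP in the gas phase. Its third brings a 39.2 kcal/mol barrier in electronic energy above the reactant at its lowest located minimum at M06-2X/def2-TZVP//B3LYP-D3(BJ)/def2-SVP in the gas phase. The remaining functional appears once, with a 39.4 kcal/mol barrier in electronic energy above the reactant at its lowest located minimum at ωB97X-D/6-311+G(d,p)//B3LYP-D3(BJ)/def2-SVP in the gas phase.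

Now the two ends of the path. Starting again from the geometry's own level, the ring and its two products differ by a 13.7 kcal/mol reaction energy in electronic energy between the separate, relaxed molecules of the two sides at B3LYP-D3(BJ)/def2-SVP in the gas phase. In the same order, the first single point has a 14.0 kcal/mol reaction energy in electronic energy between the separate, relaxed molecules of the two sides at B3LYP-D3(BJ)/6-31G(d)//B3LYP-D3(BJ)/def2-SVP in the gas phase. Next stands a 16.5 kcal/mol reaction energy in electronic energy between the separate, relaxed molecules of the two sides at M06-2X/6-31G(d)//B3LYP-D3(BJ)/def2-SVP in the gas phase. Then comes an 11.0 kcal/mol reaction energy in electronic energy between the separate, relaxed molecules of the two sides at M06-2X/6-311+G(d,p)//B3LYP-D3(BJ)/def2-SVP in the gas phase. The next entry is a 10.2 kcal/mol reaction energy in electronic energy between the separate, relaxed molecules of the two sides at M06-2X/def2-TZVP//B3LYP-D3(BJ)/def2-SVP in the gas phase. The list closes with a 10.8 kcal/mol reaction energy in electronic energy between the separate, relaxed molecules of the two sides at ωB97X-D/6-311+G(d,p)//B3LYP-D3(BJ)/def2-SVP in the gas phase.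

Then each single-point barrier against the geometry's own level, same order again. For the first single point, from B3LYP-D3(BJ)/def2-SVP to B3LYP-D3(BJ)/6-31G(d)//B3LYP-D3(BJ)/def2-SVP the barrier, counted from the reactant at its lowest located minimum, falls by 2.4 kcal/mol; both barriers are in electronic energy in the gas phase. For the next functional on its first basis set, from B3LYP-D3(BJ)/def2-SVP to M06-2X/6-31G(d)//B3LYP-D3(BJ)/def2-SVP the barrier, counted from the reactant at its lowest located minimum, rises by 4.8 kcal/mol; both barriers are in electronic energy in the gas phase. On its second, from B3LYP-D3(BJ)/def2-SVP to M06-2X/6-311+G(d,p)//B3LYP-D3(BJ)/def2-SVP the barrier, counted from the reactant at its lowest located minimum, rises by 3.7 kcal/mol; both barriers are in electronic energy in the gas phase. On its third, from B3LYP-D3(BJ)/def2-SVP to M06-2X/def2-TZVP//B3LYP-D3(BJ)/def2-SVP the barrier, counted from the reactant at its lowest located minimum, rises by 2.6 kcal/mol; both barriers are in electronic energy in the gas phase. For the remaining functional, from B3LYP-D3(BJ)/def2-SVP to ωB97X-D/6-311+G(d,p)//B3LYP-D3(BJ)/def2-SVP the barrier, counted from the reactant at its lowest located minimum, rises by 2.8 kcal/mol; both barriers are in electronic energy in the gas phase.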